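`C[C@H:4]1[CH:7]=[C:8](C=O)[CH2:1][C:6]1=[O:3]`

What does putting a bromine on C8 in place of the formyl group do to the loss of carbon monoxide from this ring?

Let us begin with what the drawings show. Each molecule, `C[C@H:4]1[CH:7]=[C:8](C=O)[CH2:1][C:6]1=[O:3]` for the formyl member and `C[C@@H:4]1[CH:7]=[C:8](Br)[CH2:1][C:6]1=[O:3]` for the bromo member, has a ring of five atoms. C6 carries the carbonyl oxygen O3, C1 is a methylene, C4 carries a methyl group, and C7 is double-bonded to C8. The varied group sits on C8. The reaction of the formyl member, `C[C@H:4]1[CH:7]=[C:8](C=O)[CH2:1][C:6]1=[O:3]>>C/[CH:4]=[CH:7]/[C:8](C=O)=[CH2:1].[C-:6]#[O+:3]`, breaks C1-C6 and C4-C6, and C6 leaves with O3 as carbon monoxide. C4-C7 and C8-C1 each rise to a double bond, C6-O3 rises to a triple bond, and C7-C8 drops to a single bond. A diene remains. The varied group stands on an atom of that diene, next to C1, which loses its bond to C6.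

What might one foresee from this? The forecaster pictured a transition state with considerable diene character. It reasoned that a formyl group on C8 would gain an extended acceptor array as the diene forms. It argued that the electron flow out of the breaking bonds would need just such low accepting orbitals. It thought that bromine would help only a little and would lack this extended stabilisation. The forecaster expected the formyl member to have the lower barrier. It also guessed a size for the gap, and it thought that the reactant should already enjoy part of the conjugative help.

Now the calculation. Barriers are counted from the reactant at its lowest located minimum; unless something else is named they are given in electronic energy, in the gas phase, at ωB97M-V/def2-TZVP//B3LYP-D3(BJ)/def2-SVP. The blind forecast that the formyl member would have the lower barrier holds: the barrier in electronic energy above the reactant at its lowest located minimum at ωB97M-V/def2-TZVP//B3LYP-D3(BJ)/def2-SVP in the gas phase for the formyl member, 52.9 kcal/mol, is lower than that for the bromo member, 54.2 kcal/mol. On the size of the gap, the blind forecast of 2.0 kcal/mol for the gap by which the formyl member would lie below the other, both barriers taken in electronic energy above the reactant at its lowest located minimum at ωB97M-V/def2-TZVP//B3LYP-D3(BJ)/def2-SVP in the gas phase, came out 0.7 kcal/mol too large, which counts as a hit. The barrier in electronic energy above the reactant at its lowest located minimum at ωB97M-V/def2-TZVP//B3LYP-D3(BJ)/def2-SVP in the gas phase of the bromo member lies 1.3 kcal/mol above that of the formyl member. A second pair of barriers stands beside it: the barrier in electronic energy above the reactant at its lowest located minimum at B3LYP-D3(BJ)/def2-SVP in the gas phase for the bromo member, 51.5 kcal/mol, is higher than that for the formyl member, 49.6 kcal/mol.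

Now the transition states. By bond order is meant the Wiberg bond order in the IAO basis, at B3LYP-D3(BJ)/def2-SVP. Where on the path does each one stand? The transition state is central in both members.

The bond to ask about next is C1-C6, at the atom bonded to C8. The share of its change in bond order that C1-C6 has made at the transition state of the formyl member, 47%, is smaller than that at the transition state of the bromo member, 56%. The other breaking bond is C4-C6. The share of its change in bond order that C4-C6 has made at the transition state of the formyl member, 71%, is larger than that at the transition state of the bromo member, 59%. For the pair of breaking bonds, the mean share of their change in bond order that the two breaking bonds have made at the transition state of the formyl member, 59%, and that at the transition state of the bromo member, 57%, are about the same. Within the formyl member, C4-C6 is further along than C1-C6 at the transition state of the formyl member, and within the bromo member, C4-C6 and C1-C6 are about equally far along at the transition state of the bromo member.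

How evenly do the two bonds change? The synchronicity at the transition state of the bromo member, 0.98, is larger than that at the transition state of the formyl member, 0.79. And where does the step end? The reaction energy in electronic energy between the separate, relaxed molecules of the two sides at ωB97M-V/def2-TZVP//B3LYP-D3(BJ)/def2-SVP in the gas phase for the formyl member, 24.5 kcal/mol, is higher than that for the bromo member, 22.6 kcal/mol.

Does the share of change made by C4-C6 go along with the barrier?

In this pair the lower barrier in electronic energy above the reactant at its lowest located minimum at ωB97M-V/def2-TZVP//B3LYP-D3(BJ)/def2-SVP in the gas phase goes with the larger share of its change in bond order that C4-C6 has made at the transition state.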